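Which bonds change in the step `[CH2:9]=[S+:7][O-:4].C=CC(=O)[CH:2]=[CH2:5]>>C=CC(=O)[C@H:2]1[O:4][S:7][CH2:9][CH2:5]1`, and how high is its barrier?

Start with the three-atom partner `[CH2:9]=[S+:7][O-:4]`. Its methylene end, C9, is drawn with a double bond to S7; S7 bears a formal positive charge and carries O4, which bears a formal negative charge. C9 and O4 are the two ends of this chain, with S7 in the middle, and C9 bears two hydrogens. The other partner, `C=CC(=O)[CH:2]=[CH2:5]`, is a ketone with a vinyl group on each side of the carbonyl group. One vinyl group bears the labels: C2 is its inner carbon, bonded directly to the carbonyl carbon, and C5 is its terminal methylene carbon. The second vinyl group and the carbonyl group carry no labels, and they appear unchanged in the product.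

The product `C=CC(=O)[C@H:2]1[O:4][S:7][CH2:9][CH2:5]1` tells how the two partners are joined. C9 is bonded to C5 and O4 is bonded to C2, so the chain of three atoms adds across the double bond of one vinyl group. The oxygen end goes to the carbon that bears the carbonyl group, and the methylene end goes to the terminal carbon. C9-C5 forms as a new bond. O4-C2 forms as a new bond and closes a ring of five atoms, which runs C2, O4, S7, C9, C5 as drawn. C9-S7 drops to a single bond, and C5-C2 drops to a single bond. Two bonds form in this step, and no bond breaks as drawn. C2 is a stereocentre in the product as drawn. At the saddle point the reacting atoms form a ring of five atoms, in an exo arrangement, with the carbonyl group s-cis to the reacting C5-C2 double bond.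

No structure was relaxed in a solvent: each number there rests on single points at the gas-phase geometries and is set against the gas phase; energies are electronic, at B3LYP-D3(BJ)/def2-SVP, the barrier counted from the complex of the two partners; 0.5 kcal/mol or less counts as about the same. The calculation gives this step a barrier of 12.5 kcal/mol in the gas phase. Acetonitrile lowers the barrier by 0.8 kcal/mol in the conductor-like model and lowers it by 2.1 kcal/mol in SMD. Toluene lowers the barrier by 0.4 kcal/mol in the conductor-like model and lowers it by 1.5 kcal/mol in SMD: the first counts as about the same as in the gas phase. Acetonitrile and toluene leave the barrier about where the other does, 0.4 kcal/mol apart, both in the conductor-like model. Charges are IAO charges. The labelled atoms are C9, S7 and O4 of the three-atom chain and C2 and C5 of the vinyl group: at them C9-C5 forms, O4-C2 forms, C9-S7 drops to a single bond, C5-C2 drops to a single bond, and S7-O4 is drawn single on both sides. Signs aside, the labelled atoms bear 0.39 e less charge at the transition state than at the reactant end of the path. In every 100 steps computed alike whose labelled atoms bear over 0.10 e less charge, signs aside, at the transition state, acetonitrile in the conductor-like model lowers the barrier in 30, raises it in 35 and leaves it about the same in 35: this step belongs to the 30 with the lower barrier; in SMD acetonitrile lowers this step's barrier. With the geometries unchanged, a better level, ωB97M-V/def2-TZVP, gives this step a gas-phase barrier of 20.7 kcal/mol.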